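`C[C@@H:3]1[C:7](c2ccc(Cl)cc2)=[CH:9][CH2:5][S:8]1(=O)=O`

The two bonds that have to break are C3-S8 and C5-S8, in `C[C@@H:3]1[C:7](c2ccc(Cl)cc2)=[CH:9][CH2:5][S:8]1(=O)=O>>C/[CH:3]=[C:7](/c1ccc(Cl)cc1)[CH:9]=[CH2:5].O=[S:8]=O`. No pair of atoms that stands apart on the left is joined on the right.

The step drawn here, read from left to right, is a cheletropic loss of sulfur dioxide from a 3-sulfolene to a diene.

What is the starting molecule? It is a five-membered ring of four carbons and one sulfur, S8. This sulfur carries two doubly bonded oxygens and has C3 and C5 as its two carbon partners. C3 is a stereocentre, bearing a methyl group and one hydrogen. Next to it, C7 bears a para-chlorophenyl ring. C9 has one hydrogen and is joined to C7 by the one double bond of the ring. C5 is a methylene group that closes the ring at S8.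

What stands on the right? There are two molecules. One is sulfur dioxide, `O=[S:8]=O`, in which S8 has its two oxygens and no carbon partner. The other is the open-chain diene `[CH2:5]=[CH:9]/[C:7](=[CH:3]\C)c1ccc(Cl)cc1`, whose four-carbon backbone runs C3, C7, C9, C5.

Which carbon-carbon bonds change in the drawing? C3-C7 rises to a double bond. C9-C5 rises to a double bond. C7-C9 drops to a single bond.

What sits at the reacting carbons of the diene? C3 is no longer a stereocentre: it is an alkene carbon with its methyl group and one hydrogen, and the drawn double bond places that methyl group trans to the para-chlorophenyl ring on C7. C5 is now a methylene end.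

Both levels are run on one set of geometries, from B3LYP-D3(BJ)/def2-SVP; all energies are electronic energies in the gas phase; a reaction energy is the difference between the separate, relaxed molecules of the two sides.

The reaction energy of this step is 11.7 kcal/mol at B3LYP-D3(BJ)/def2-SVP, 19.7 kcal/mol at ωB97M-V/def2-TZVP, a shift of +8.0 kcal/mol.

Over 493 counted steps of this class, the median shift is +8.8 kcal/mol, with eight of ten between +7.6 kcal/mol and +10.1 kcal/mol; this step, one of those counted, lies inside that span.

With a further step of this class in hand, the reaction energy at ωB97M-V/def2-TZVP is estimated as the one at B3LYP-D3(BJ)/def2-SVP plus 8.8 kcal/mol, usually to within 1.3 kcal/mol (how far that span reaches from its median); the margin tells how well the one level can stand in for the other in this class, not how accurate either is.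

This step by the rule: 11.7 kcal/mol plus 8.8 kcal/mol comes to 20.5 kcal/mol, where ωB97M-V/def2-TZVP gives 19.7 kcal/mol; the two values lie 0.8 kcal/mol apart, inside the margin.

How often such an estimate holds was counted on some computed cases of the class; for further cases it may hold less often.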